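Question: when `Fc1ccc([C:8]#[N+:6][O-:7])cc1` adds to `C[C:2](C)=[CH2:5]`, which of the two possible orientations has which barrier, and what sets the two transition states apart?

Start with what the drawn structures show. In the dipole, C8 carries the fluorophenyl ring and is triply bonded to N6, which bears the formal positive charge. O7 is terminal, bound only to N6, and bears the formal negative charge. The fluorine sits at the ring position opposite C8. In the alkene, C2 carries two methyl groups, while C5 is a methylene end with two hydrogens. The ends of the dipole are C8 and O7, the ends of the alkene are C2 and C5, and there are two ways to pair them.

On the substituted carbon at carbon path, C8-C2 forms and O7-C5 forms, giving `C[C:2]1(C)[CH2:5][O:7][N:6]=[C:8]1c1ccc(F)cc1`, where the carbon with the two methyl groups stands next to the carbon that holds the aryl ring. On the substituted carbon at oxygen path, C8-C5 forms and O7-C2 forms, giving `C[C:2]1(C)[CH2:5][C:8](c2ccc(F)cc2)=[N:6][O:7]1`, where the carbon with the two methyl groups is bound to the ring oxygen. In either case the triple bond C8-N6 drops to a double bond and the alkene double bond drops to a single bond. At each transition state the reacting atoms form a ring of five atoms.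

What would one expect from the structures alone? The forecaster reasoned that joining the aryl-bearing dipole carbon to the dimethyl-bearing alkene carbon would bring the two most encumbered centres face to face. It reasoned that the slim oxygen end should tolerate the two methyl groups with greater ease. The forecaster argued that the dipole carbon would be the electrophilic terminus, and that the methyl groups would push the alkene's electron density toward the methylene end. The forecaster thought that the remote fluorine should matter little for either orientation. The forecaster expected that the substituted carbon at oxygen path would have the lower barrier, and that the gap should be a clear one.

A word on conventions: what follows is electronic energy at ωB97M-V/def2-TZVP on geometries from B3LYP-D3(BJ)/def2-SVP in the gas phase wherever nothing else is named, with each barrier counted from the separated molecules. On the order of the two barriers, the blind forecast that the substituted carbon at oxygen path would have the lower barrier holds: the barrier in electronic energy above the separated molecules at ωB97M-V/def2-TZVP//B3LYP-D3(BJ)/def2-SVP in the gas phase on the substituted carbon at oxygen path, 13.1 kcal/mol, is lower than that on the substituted carbon at carbon path, 17.2 kcal/mol. The blind forecast of 3.5 kcal/mol for the gap by which the substituted carbon at oxygen path would lie below the other, both barriers taken in electronic energy above the separated molecules at ωB97M-V/def2-TZVP//B3LYP-D3(BJ)/def2-SVP in the gas phase, came out 0.6 kcal/mol too small, which counts as a hit.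

Stated directly, the barrier in electronic energy above the separated molecules at ωB97M-V/def2-TZVP//B3LYP-D3(BJ)/def2-SVP in the gas phase of the substituted carbon at oxygen path lies 4.1 kcal/mol below that of the substituted carbon at carbon path, and the substituted carbon at oxygen path is favoured over the substituted carbon at carbon path, of the paths computed. At the level of the geometries themselves, the barrier in electronic energy above the separated molecules at B3LYP-D3(BJ)/def2-SVP in the gas phase on the substituted carbon at carbon path, 13.2 kcal/mol, is higher than that on the substituted carbon at oxygen path, 8.2 kcal/mol. Turning to the products, the reaction energy in electronic energy between the separate, relaxed molecules of the two sides at ωB97M-V/def2-TZVP//B3LYP-D3(BJ)/def2-SVP in the gas phase on the substituted carbon at oxygen path, -52.7 kcal/mol, is lower than that on the substituted carbon at carbon path, -46.0 kcal/mol.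

Next, where do the saddle points lie along the way, and how evenly do the bonds change? For what follows, by bond order is meant the Wiberg bond order in the IAO basis, by charge the IAO charge, at B3LYP-D3(BJ)/def2-SVP. According to the computed bond orders, the transition state is early in both paths. Side by side, the mean share of their change in bond order that the two forming bonds have made at the transition state of the substituted carbon at oxygen path, 24%, is smaller than that at the transition state of the substituted carbon at carbon path, 30%. As for how evenly the bond changes are shared out, the synchronicity at the transition state of the substituted carbon at carbon path, 0.97, is larger than that at the transition state of the substituted carbon at oxygen path, 0.81.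

Last, how is the charge distributed over the reacting atoms? The alkene carbons on the substituted carbon at carbon path show a charge of 0.01 e on C2 at the transition state of the substituted carbon at carbon path and a charge of -0.25 e on C5. The same two atoms on the other orientation carry a charge of 0.08 e on C2 at the transition state of the substituted carbon at oxygen path and a charge of -0.33 e on C5. The terminal atom of the dipole has a charge of -0.31 e on O7 at the transition state of the substituted carbon at carbon path and a charge of -0.33 e on O7 at the transition state of the substituted carbon at oxygen path. For the dipole carbon, the charge on C8 at the transition state of the substituted carbon at carbon path, 0.00 e, is more negative than that at the transition state of the substituted carbon at oxygen path, 0.03 e.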